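The forecaster could see the two drawn structures, the list of bonds that change, and the method that was asked about; it could see no energy, no distance and no bond order. The reactant is `COC(C)(O)[CH:4](C)[C:6]#[N:2]` and the product is `COC(C)(O)[CH:4](C)[N+:2]#[C-:6]`. As drawn, C4 is a carbon with one hydrogen, a methyl group and a neighbouring carbon that bears a methyl, a hydroxyl and a methoxy group. In the reactant C4 is attached to the carbon of the cyano group, in the product to its nitrogen. Between the two pictures C4-C6 breaks and C4-N2 forms, and the three reacting atoms make a three-membered ring at the saddle point.

From these drawings the forecaster pictured C4 sitting over the cyano group and partly bonded to both of its atoms. It reasoned that C4 would carry some positive character there and that its alkyl branches should steady that character. The forecaster judged the oxygen groups to be one bond removed and to act largely as spectators. The forecaster thought the product to be the weaker arrangement of the two, so the barrier would have to exceed the energy gap between the sides by the cost of the bridged structure. With the product placed above the reactant, the forecaster expected a saddle point that would look like the product. It expected the breaking bond to be the longer of the two at the saddle point and the forming bond to be somewhat shorter.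

Now to the geometry of the saddle point itself. The calculation gives C4-N2 at 1.86 Å and C4-C6 at 1.90 Å at the transition state. A word on the bookkeeping of the bonds: the bond orders are of Wiberg's kind, in the IAO basis and the charges are IAO charges, at B3LYP-D3(BJ)/def2-SVP on the data set's geometries. At the corner of the triangle the calculation finds C4-N2 with a bond order of 0.47 at the transition state and C4-C6 with a bond order of 0.44. On how far each has come: C4-N2 has made 45% of its change in bond order, and C4-C6 has made 59% of its change in bond order. For the pair as a whole, on average the two forming and breaking bonds stand at 52% of their change in bond order. The charges on the three ring atoms come out as 0.02 e on C4, -0.09 e on C6 and -0.24 e on N2.

Next come the energies, and a convention is needed for them: what follows is electronic energy at B3LYP-D3/TZVP in the gas phase wherever nothing else is named, with each barrier counted from the reactant as the data set optimised it on its own. The RGD1 data set gives the energies, at B3LYP-D3/TZVP; ours, on the set's geometries, are the bond orders and charges, at B3LYP-D3(BJ)/def2-SVP; the set assigned the saddle point to this reaction with a trained classifier, and it reports no path followed from it at a DFT level. For the step as written the calculation gives a barrier of 62.3 kcal/mol in electronic energy at B3LYP-D3/TZVP in the gas phase (above the reactant as the data set optimised it on its own). The two sides are set apart by a 21.5 kcal/mol reaction energy in electronic energy at B3LYP-D3/TZVP in the gas phase (between the molecules of the two sides, each as the data set optimised it on its own). For the way back the calculation gives a 40.8 kcal/mol reverse barrier in electronic energy at B3LYP-D3/TZVP in the gas phase (above the product as the data set optimised it on its own).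

That leaves the four items of the forecast, one at a time. On the height of the barrier: the blind forecast of 60.0 kcal/mol for the barrier in electronic energy at B3LYP-D3/TZVP in the gas phase (above the reactant as the data set optimised it on its own) came out 2.3 kcal/mol too low. On the bond to nitrogen: the blind forecast of 1.80 Å for C4-N2 at the transition state came out 0.06 Å too short, which counts as a hit. On the bond to the cyano carbon: the forecast of 1.86 Å for C4-C6 came out 0.04 Å too short, which counts as a hit. On the character of the saddle point: the blind forecast that the transition state would be late does not hold: this is a central transition state.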